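Study notes, starting from the drawing: `O=C(C(c1ccc(cc1)S(/[CH:2]=[CH:9]/C#N)(=O)=O)(C)C)N[C@H]1CCCCNC1=O.[CH:8]1C[CH:3]=[CH:1][CH:6]=1>>N1CCCC[C@@H](C1=O)NC(=O)C(C)(c1ccc(S(=O)([C@@H:2]2[C@H:9]([C@@H:8]3[CH:6]=[CH:1][C@H:3]2C3)C#N)=O)cc1)C`. The substrate has an aryl ring with a sulfonyl group attached, and that sulfonyl group sits on C2 of a trans double bond. C9, at the other end of this double bond, bears the cyano group. Also on the aryl ring is a carbon with two methyl groups, bound to an amide carbonyl, and the amide nitrogen sits on a seven-membered ring that holds a second amide. The cyclopentadiene has C8, C6, C1 and C3 as its four alkene carbons. In the product C9-C8 and C2-C3 are new bonds, so two bonds form. C2-C9 turns into a single bond, C8-C6 and C1-C3 drop to single bonds, and C6-C1 turns into a double bond. The methylene carbon of the cyclopentadiene bridges C8 and C3 in the product.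

Read left to right, the step is a Diels-Alder reaction.

The forecaster was shown the structures, the changing bonds, the method and what was asked, and no number. The forecaster reasoned that the sulfonyl and cyano groups would both lower the acceptor orbital of the alkene. The forecaster argued that a second acceptor group would bring the barrier down further, with diminishing returns. It thought that the cyclopentadiene would pay little organisational cost in its cisoid shape. The forecaster concluded that the barrier should be low.

For the two new bonds, the forecaster reasoned that the two acceptor groups should partly cancel each other's polarising effects. It argued that the sulfonyl group should stabilise negative charge developing on C2, and that this would favour early attack at C9. It thought that the sulfonyl group should also hinder close approach to C2, while the slim cyano group would barely hinder C9. The forecaster judged the opposing pull of cyano conjugation to be weaker. It expected C9-C8 to be the more advanced bond and C2-C3 the longer one.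

Both geometries and energies were produced by the neural network potential OrbMol v2. The potential was fitted to ωB97M-V with def2-TZVPD. Geometries and energies both include a correction from a small network trained on like steps at the potential's target DFT level. Gas-phase electronic energy is meant, measured from the separated molecules.

This step has a barrier that comes to 6.4 kcal/mol. The blind forecast of 8.0 kcal/mol for the barrier turned out 1.6 kcal/mol too high. For the step as a whole there is a reaction energy of -35.0 kcal/mol between the separated, relaxed molecules of the two sides. The path started from one starting conformer.

Now the inside of the saddle point. Bond orders (Wiberg) and charges stem from GFN2-xTB. The alkene of the substrate has C2-C9 with a bond order of 1.46 in the transition state. The four alkene carbons of the cyclopentadiene give C8-C6 with a bond order of 1.51, C6-C1 with a bond order of 1.39 and C1-C3 with a bond order of 1.44. The two new bonds stand at C9-C8 with a bond order of 0.26 and C2-C3 with a bond order of 0.35.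

Distances come next. The saddle point has a C9-C8 separation of 2.31 Å at the saddle point, and the forecast of 2.12 Å for C9-C8 lay 0.19 Å too short. The other new bond shows C2-C3 of length 2.14 Å in the transition structure; the guess of 2.33 Å for C2-C3 came out 0.19 Å too long. The sulfonyl group on the alkene lies under the diene (endo), and the other approach is not told here.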